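`Clc1cccc([C@H:6]2[CH2:7][C@H:8]3[CH:5]=[CH:9][C@@H:10]2[CH:3]=[CH:1]3)c1>>Clc1cccc([CH:6]=[CH2:7])c1.[cH:8]1[cH:5][cH:9][cH:10][cH:3][cH:1]1`

`O=C(C(F)(F)F)[C@@H:6]1[CH2:7][C@@H:8]2[CH:5]=[CH:9][C@H:10]1[CH:3]=[CH:1]2>>O=C(C(F)(F)F)[CH:6]=[CH2:7].[cH:8]1[cH:5][cH:9][cH:10][cH:3][cH:1]1`

As drawn, from left to right, either reaction is a retro-Diels-Alder loss of an alkene from a bicyclooctadiene to an arene.

The reactant of the 3-chlorophenyl member and that of the trifluoroacetyl member share one carbon skeleton: two bridgehead carbons, C8 and C10, joined by three bridges of two carbons each. One bridge runs through C5 and C9 and another through C1 and C3, each with a double bond between its two carbons. The third bridge is saturated: C7, a methylene carbon, is bonded to C8, and C6, which carries one hydrogen and one further group, is bonded to C10. Any two bridges close a six-membered ring. In both reactions, two bonds break as drawn, C8-C7 and C10-C6, and no bond forms between atoms that were apart. C6-C7 rises to a double bond. The one group that is changed stands on C6, an atom that loses a bond. In the 3-chlorophenyl member, C6 carries a benzene ring through one ring carbon, with chlorine at the meta position of that ring. In the trifluoroacetyl member, C6 carries a carbonyl carbon that also bears a trifluoromethyl group. The six carbons C8, C5, C9, C10, C3 and C1 leave as benzene in both reactions. The second product in each is a terminal alkene, with C7 as its methylene end and the changed group on C6.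

Every barrier below is computed at B3LYP-D3(BJ)/def2-SVP in the gas phase; two barriers that lie 1.0 kcal/mol or less apart count as too close to call; each structure is optimised at B3LYP-D3(BJ)/def2-SVP, and the harmonic frequencies are computed on it at the same level; a barrier means, for both members, the height above the reactant at its lowest located minimum; the free energies are for 298.15 K, each molecule taken as an ideal gas at 1 atm.

In electronic energy, the 3-chlorophenyl member has a barrier of 23.6 kcal/mol and the trifluoroacetyl member one of 18.2 kcal/mol; the gap is 5.4 kcal/mol, and the lower barrier is the trifluoroacetyl member's.

The barriers in free energy are 20.7 kcal/mol for the 3-chlorophenyl member and 16.0 kcal/mol for the trifluoroacetyl member; the trifluoroacetyl member's is the lower by 4.7 kcal/mol.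

Between electronic energy and free energy the two barriers move by -2.9 kcal/mol (the 3-chlorophenyl member) and -2.2 kcal/mol (the trifluoroacetyl member): the gap (the trifluoroacetyl member's barrier less the 3-chlorophenyl member's) goes from -5.4 kcal/mol to -4.7 kcal/mol and so moves by 0.7 kcal/mol.

For the 130 pairs counted in this class, which 110 reactions make up, the sizes of the moves have these medians: 2.9 kcal/mol for a barrier, 0.2 kcal/mol for a gap; for eight of ten gaps the move is 0.6 kcal/mol or less; of the 61 pairs whose gap is called in electronic energy, the order in free energy is the same in 60, the reverse in none and too close to call in 1; the class's count takes in this pair too.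

Where a further pair of the class comes in, what the gap is in electronic energy serves as the estimate in free energy, and eight of ten stay within 0.6 kcal/mol of that; a single barrier is another matter: its median move, 2.9 kcal/mol, is at least twice the gap's, 0.2 kcal/mol; these numbers are on the change of the kind of energy alone, not on how true the harmonic treatment is.

The gap of this pair moves by 0.7 kcal/mol, which lies beyond the 0.6 kcal/mol that covers eight cases of ten; the order of the two holds, with the trifluoroacetyl member the lower in electronic energy as in free energy.

How often such an estimate holds was counted on some computed cases of the class; for further cases it may hold less often.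

Outside that comparison, on the same geometries, the more reliable ωB97M-V/def2-TZVP gives electronic barriers of 31.8 kcal/mol for the 3-chlorophenyl member and 26.8 kcal/mol for the trifluoroacetyl member.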